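Let us begin with what the forecaster could see, and what it could not. It had the structures in front of it, the bonds that change, the level of theory and the medium, and you have much the same view now. It had no number from the calculation: no energy, no length, no bond order.

Here is the step as drawn: `O=[c:4]1[o:3][c:9](-c2cccc(OC(F)(F)F)c2)[n:6][s:1]1>>O=[C:4]=[O:3].FC(F)(F)Oc1cccc([C:9]#[N+:6][S-:1])c1`.

The step drawn here, read from left to right, is a loss of carbon dioxide from a 1,3,4-oxathiazol-2-one to a nitrile sulfide.

What can you read off the drawing? The reactant holds a five-membered ring. Walk around it and you pass S1, C4, O3, C9 and N6, and then you are back at S1. C4 carries a second oxygen outside the ring. C9 carries a benzene ring with a trifluoromethoxy group in the meta position. Which bonds must go? Two bonds break, C9-O3 and S1-C4. C4 departs with both its oxygens as carbon dioxide, and C4-O3 is drawn double there. C9, N6 and S1 stay joined in a chain, and C9-N6 is drawn triple in that product.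

Now reason as the forecaster did. It argued that the gain of carbon dioxide would drive the step. It reasoned that the nitrile sulfide would be a high-energy dipole, and that this would hold the barrier up. The aryl group on C9 was thought to have a small effect on the barrier. The forecaster expected a ring that would survive room temperature and fragment on heating; it guessed a figure for the barrier on that ground.

What about the two breaking bonds? The forecaster reasoned that C9-O3 would have to break to let the nitrogen lone pair and the ring electrons flow into the new triple bond. It thought that S1-C4 was longer and softer to begin with, and it expected this bond to stretch by a proportionally smaller fraction. It guessed a length at the saddle point for each of the two. The forecaster pictured both bonds as only partly broken at that point. It assumed that the fragments would not yet have straightened into their final geometries, and it concluded that the transition state would be central.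

So what does the calculation give? Geometry comes first. The optimised reactant has C9-O3 measuring 1.36 Å at the reactant end of the path. The saddle point has C9-O3 measuring 2.04 Å at the transition state. The forecast of 1.95 Å for C9-O3 is 0.09 Å shorter than the calculated value and counts as a hit.

The sulfur side of the ring comes next. In the reactant you find S1-C4 measuring 1.79 Å at the reactant end of the path, and at the saddle point you find S1-C4 measuring 2.22 Å at the transition state. The forecast of 2.25 Å for S1-C4 is 0.03 Å longer than the calculated value and counts as a hit.

How high does the path climb? For every energy from here on, the level is ωB97M-V/def2-TZVP//B3LYP-D3(BJ)/def2-SVP in the gas phase and the energies are given in electronic energy with zero-point energy, unless something else is named; a barrier is counted from the minimum at the reactant end of the path. The barrier in electronic energy with zero-point energy above the minimum at the reactant end of the path in the gas phase, always with the saddle point and the minima on both sides as optimised at B3LYP-D3(BJ)/def2-SVP, comes to 32.8 kcal/mol at B3LYP-D3(BJ)/def2-SVP, 40.4 kcal/mol at M06-2X/6-31G(d), 39.0 kcal/mol at PBE0-D3(BJ)/def2-SVP, 40.0 kcal/mol at PBE0-D3(BJ)/def2-TZVP and 40.8 kcal/mol at ωB97M-V/def2-TZVP. The blind forecast of 32.0 kcal/mol for the barrier in electronic energy with zero-point energy above the minimum at the reactant end of the path at ωB97M-V/def2-TZVP//B3LYP-D3(BJ)/def2-SVP in the gas phase lies 8.8 kcal/mol under the calculated value.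

And the far end of the path? Here the calculation finds a reaction energy of 16.3 kcal/mol in electronic energy with zero-point energy between the minima at the two ends of the path at ωB97M-V/def2-TZVP//B3LYP-D3(BJ)/def2-SVP in the gas phase.

What happens to the barrier once a continuum surrounds the molecule? Going from the gas phase to a conductor-like polarizable continuum model of acetonitrile at B3LYP-D3(BJ)/def2-SVP, in electronic energy, moves the barrier, counted from the minimum at the reactant end of the path, by 1.0 kcal/mol, which counts as about the same. With the second continuum model, going from the gas phase to the SMD (solvation model based on density) continuum model of acetonitrile at B3LYP-D3(BJ)/def2-SVP, in electronic energy, lowers the barrier, counted from the minimum at the reactant end of the path, by 1.4 kcal/mol.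

Last comes the look of the saddle point. By bond order is meant the Wiberg bond order in the IAO basis, by charge the IAO charge, at B3LYP-D3(BJ)/def2-SVP. How far have the bonds come there? The two breaking bonds show a bond order of 0.27 for C9-O3 at the transition state and a bond order of 0.51 for S1-C4. Beside them stand a bond order of 2.22 for C9-N6 and a bond order of 1.55 for C4-O3.

Where does the charge sit? On the sulfur, the calculation sets a charge of 0.36 e on S1 at the reactant end of the path beside a charge of 0.11 e on S1 at the transition state. On the carbon that departs, you can read a charge of 0.37 e on C4 at the reactant end of the path beside a charge of 0.52 e on C4 at the transition state.

Now turn those bond orders into progress. C9-O3 has made 74% of its change in bond order, and S1-C4 has made 51% of its change in bond order. At the transition state, S1-C4 is less advanced than C9-O3. The two breaking bonds have made 62% of their change in bond order on average at the transition state, and the structure there has a synchronicity of 0.82 at the transition state. Along the path the bonds change in one stage. The blind forecast that the transition state would be central does not hold: the transition state is late.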